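`N/[CH:2]=[N:4]\[C:7](N)=[CH:5]\O`

Which bonds have to be made and broken among C2, N4, C5 and C7 in `N/[CH:2]=[N:4]\[C:7](N)=[CH:5]\O>>N[CH:2]1[N:4]=[C:7](N)[CH:5]1O`, what barrier does this step have in each of two calculations, and what does its class allow for a next step? In this step, as in every member of its class, a carbon-carbon bond forms, a carbon-nitrogen single bond becomes a double bond, a carbon-carbon double bond becomes a single bond and a carbon-nitrogen double bond becomes a single bond; the members are steps that start from one molecule, all from a public data set and recomputed here. The sorting looks at the changing bonds and at which of them share an atom, at nothing beyond in the molecule; the members hold up to 10 non-hydrogen atoms.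

The reactant is an open chain with no ring. C2 carries one hydrogen and an amino group and stands doubly bonded to N4. N4 is singly bonded to C7, which carries the second amino group. C7 is doubly bonded to C5, and C5 carries one hydrogen and a hydroxyl group. The one bond to be made joins C5 and C2, the two ends of this four-atom chain. Nothing breaks; three bonds change their order. C2-N4 drops to a single bond, C7-C5 drops to a single bond, and C7-N4 rises to a double bond. At the saddle point the reacting atoms C2, N4, C7 and C5 form a ring of four atoms. The product holds a four-membered ring, closed by the new bond C5-C2, with its one double bond between N4 and C7. C2 now bears its amino group and a hydrogen, C5 its hydroxyl group and a hydrogen, and C7 its amino group.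

Electronic energies in the gas phase, barriers from the minimum at the reactant end of the path; both levels on geometries from B3LYP-D3(BJ)/def2-SVP. This step's barrier is 42.0 kcal/mol at B3LYP/def2-SVP and 42.1 kcal/mol at B3LYP-D3(BJ)/def2-SVP: it moves by +0.1 kcal/mol. The 289 steps of its class computed alike show -0.3 kcal/mol in the median for that change, eight of ten between -0.8 kcal/mol and +0.1 kcal/mol: this step lies at the upper edge of that span. A small median move, -0.3 kcal/mol: the allowance is what to mind; what carries over to a next step computed alike is the barrier at B3LYP/def2-SVP plus the class's median, with an allowance of 0.5 kcal/mol, as an estimate of the barrier at B3LYP-D3(BJ)/def2-SVP: it held in eight of ten or more of these steps. This step's own barriers, 42.0 kcal/mol at B3LYP/def2-SVP and 42.1 kcal/mol at B3LYP-D3(BJ)/def2-SVP, differ by 0.1 kcal/mol; with the median added the sum reads 41.7 kcal/mol and misses by 0.4 kcal/mol: within the allowance; here the barrier at B3LYP/def2-SVP taken as it is lies nearer than the sum. The 289 steps counted include this step.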